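On `COC(=O)C[N+:2](=[CH2:6])[O-:4]` the carbon C6 carries two hydrogens, N2 carries the chain that ends in the methyl ester, and O4 stands on N2 with a formal negative charge facing the formal positive charge of N2. On `Clc1ccc([C:7]#[CH:3])cc1` the triple bond runs between C7, which bears the para-chlorophenyl ring, and C3, which bears one hydrogen. The reacting ends of the two molecules are thus C6 and O4 on one side, C3 and C7 on the other.

Which alkyne carbon goes to which end? Either pairing closes a ring of five atoms, made up of N2, C6, O4, C3 and C7. The path with the substituted carbon at oxygen is `COC(=O)C[N+:2](=[CH2:6])[O-:4].Clc1ccc([C:7]#[CH:3])cc1>>COC(=O)C[N:2]1[CH2:6][CH:3]=[C:7](c2ccc(Cl)cc2)[O:4]1`. There C6-C3 forms and O4-C7 forms, and the product is `COC(=O)C[N:2]1[CH2:6][CH:3]=[C:7](c2ccc(Cl)cc2)[O:4]1`, with the ring on the carbon bonded to O4. The path with the substituted carbon at carbon is `COC(=O)C[N+:2](=[CH2:6])[O-:4].Clc1ccc([C:7]#[CH:3])cc1>>COC(=O)C[N:2]1[CH2:6][C:7](c2ccc(Cl)cc2)=[CH:3][O:4]1`. There C6-C7 forms and O4-C3 forms, and the product is `COC(=O)C[N:2]1[CH2:6][C:7](c2ccc(Cl)cc2)=[CH:3][O:4]1`, with the ring on the carbon bonded to C6. On both paths C6-N2 drops to a single bond, and C3-C7 drops from a triple to a double bond. The chain stays on N2 in both products.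

What should one expect from the structures alone? The forecaster reasoned that the aryl ring would polarise the triple bond and leave the larger frontier coefficient on C3. It reasoned that C6 would carry the larger coefficient of its own partner, and that matching the two would join C6 to C3 and leave O4 for C7. The forecaster argued that the ring would also support positive character at C7, which should suit a forming bond to oxygen. The forecaster thought that the ring would come close to the chain on N2 if C6 bonded to C7. The forecaster expected that the substituted carbon at oxygen path would have the lower barrier. The forecaster judged that the bare C6 would keep the preference limited, and it guessed a definite size for the gap.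

Unless something else is named, an energy here is an electronic energy at ωB97M-V/def2-TZVP on geometries from B3LYP-D3(BJ)/def2-SVP in the gas phase and a barrier is counted from the separated molecules.

Now the two barriers. The blind forecast that the substituted carbon at oxygen path would have the lower barrier holds: the barrier in electronic energy above the separated molecules at ωB97M-V/def2-TZVP//B3LYP-D3(BJ)/def2-SVP in the gas phase on the substituted carbon at oxygen path, 9.3 kcal/mol, is lower than that on the substituted carbon at carbon path, 10.9 kcal/mol.

Next, the size of the gap. The blind forecast of 2.5 kcal/mol for the gap by which the substituted carbon at oxygen path would lie below the other, both barriers taken in electronic energy above the separated molecules at ωB97M-V/def2-TZVP//B3LYP-D3(BJ)/def2-SVP in the gas phase, came out 0.9 kcal/mol too large, which counts as a hit. In the calculation, the barrier in electronic energy above the separated molecules at ωB97M-V/def2-TZVP//B3LYP-D3(BJ)/def2-SVP in the gas phase of the substituted carbon at carbon path lies 1.6 kcal/mol above that of the substituted carbon at oxygen path. The substituted carbon at oxygen path is favoured over the substituted carbon at carbon path, of the paths computed.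

What do the two saddle points look like? The bond orders are of Wiberg's kind, in the IAO basis, at B3LYP-D3(BJ)/def2-SVP. On each path the reacting atoms form a ring of five atoms at the transition state, and the question is how far each of the two new bonds has come.

The optimised saddle point with the substituted carbon at oxygen shows 2.16 Å for C6-C3 and 2.28 Å for O4-C7 at the transition state of the substituted carbon at oxygen path. In bond order, C6-C3 stands at 34% of its change in bond order, and O4-C7 stands at 23% of its change in bond order.

The optimised saddle point with the substituted carbon at carbon shows 2.27 Å for C6-C7 and 2.05 Å for O4-C3 at the transition state of the substituted carbon at carbon path. In bond order, C6-C7 stands at 30% of its change in bond order, and O4-C3 stands at 31% of its change in bond order. For this pair of bonds, O4-C3 and C6-C7 are about equally far along at the transition state of the substituted carbon at carbon path.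

Where do the saddle points stand along their paths? The transition state is early in both paths.

What of the two products at the far end of each path? The reaction energy in electronic energy between the separate, relaxed molecules of the two sides at ωB97M-V/def2-TZVP//B3LYP-D3(BJ)/def2-SVP in the gas phase on the substituted carbon at oxygen path, -55.9 kcal/mol, is lower than that on the substituted carbon at carbon path, -53.4 kcal/mol.

One further pair of barriers remains, from the method that supplied the geometries. The barrier in electronic energy above the separated molecules at B3LYP-D3(BJ)/def2-SVP in the gas phase on the substituted carbon at carbon path, 5.0 kcal/mol, is higher than that on the substituted carbon at oxygen path, 2.9 kcal/mol.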